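The forecaster thought of a linear three-atom dipole before anything else. I write the step down as drawn: `C[C:9]#[N+:8][CH2-:3].C/[CH:4]=[CH:1]\C1CCC1>>C[C:9]1=[N:8][CH2:3][C@@H:1](C2CCC2)[C@H:4]1C`. The step drawn here, read from left to right, is a 1,3-dipolar cycloaddition of a nitrile ylide to an alkene. Partner A is `[CH2-:3][N+:8]#[C:9]C`, which bears C3, N8 and C9, and partner B is `C/[CH:4]=[CH:1]\C1CCC1`, which bears C1 and C4.

I read the drawing slowly. C3 carries the formal negative charge, N8 the formal positive charge, and C9 bears a methyl group. In partner B, C4 bears a methyl group and C1 bears the cyclobutyl ring. Two bonds must form: C9-C4 and C3-C1. C4-C1 drops to a single bond. The product is a five-membered ring with a carbon-nitrogen double bond.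

I follow the expectations one at a time. The forecaster reasoned that the filled orbital of the dipole would donate into the empty orbital of the alkene. It judged that this interaction would be weaker than with an electron-poor alkene. It expected the methyl and cyclobutyl groups to raise the empty orbital a little and to push the barrier up. A figure for the barrier would come from that reasoning.

Then the lengths. The forecaster expected the two forming bonds to be quite unequal. It reasoned that C3 would carry the donor character and engage C1 tightly, though it probably mistook the donor end, which in such a nitrile ylide is usually the nitrile carbon, C9. It expected C9 to hang back, because the dipole should have to bend out of linearity before that end could bond well. So C3-C1 should be the shorter bond and C9-C4 the longer one.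

Then the position on the path. The forecaster judged that the step should be strongly exothermic, because two sigma bonds and a ring would form at the cost of two pi bonds and the charge separation of the dipole. It concluded that the transition state should come early, with both forming bonds still long.

Now the calculation. I take the geometry, one forming bond at a time. The structure I want is a saddle point with a single imaginary frequency of 328i cm-1. On the side of C9 the optimised structure has C9-C4 at 2.41 Å at the transition state, and the forecast of 2.65 Å for C9-C4 turned out 0.24 Å too long. On the side of C3 I find C3-C1 at 2.53 Å; the forecast of 2.30 Å for C3-C1 turned out 0.23 Å too short. C3-C1 at the transition state, 2.53 Å, is longer than C9-C4, 2.41 Å. For scale, I set beside these C9-C4 at 1.53 Å at the product end of the path and C3-C1 at 1.55 Å. The motion across the saddle point comes next. Of the stretching of the two forming bonds in the imaginary mode, C9-C4 makes up 38%, and of the stretching of the two forming bonds in the imaginary mode, C3-C1 makes up 62%.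

How high is the climb? Here the level is ωB97X-D/def2-TZVP//B3LYP-D3(BJ)/def2-SVP in the gas phase, energies are told in electronic energy and a barrier is measured from the separated molecules, save where something else is named. I split the climb into its parts, and I start with the cost of reshaping each partner. The electronic distortion energy of partner A at B3LYP-D3(BJ)/def2-SVP in the gas phase, 10.8 kcal/mol, is larger than that of partner B, 5.1 kcal/mol. Against that cost stands an electronic interaction energy of -11.0 kcal/mol between the two distorted partners at the transition state at B3LYP-D3(BJ)/def2-SVP in the gas phase. The 10.8 kcal/mol of electronic energy to distort partner A, the 5.1 kcal/mol of electronic energy to distort partner B and the electronic interaction energy of -11.0 kcal/mol between them add up to the barrier of 4.9 kcal/mol in electronic energy above the separated molecules at B3LYP-D3(BJ)/def2-SVP in the gas phase. The figure I carry forward is a barrier that comes to 8.8 kcal/mol above the separated molecules, in electronic energy at ωB97X-D/def2-TZVP//B3LYP-D3(BJ)/def2-SVP in the gas phase. The blind forecast of 16.0 kcal/mol for the barrier in electronic energy above the separated molecules at ωB97X-D/def2-TZVP//B3LYP-D3(BJ)/def2-SVP in the gas phase turned out 7.2 kcal/mol too high.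

The full step comes to a reaction energy of -76.0 kcal/mol between the separate, relaxed molecules of the two sides, in electronic energy at ωB97X-D/def2-TZVP//B3LYP-D3(BJ)/def2-SVP in the gas phase. Now the frontier orbitals, taken in both directions. The gap from the HOMO of partner A to the LUMO of partner B at B3LYP-D3(BJ)/def2-SVP, 5.8 eV, is smaller than the gap from the HOMO of partner B to the LUMO of partner A at B3LYP-D3(BJ)/def2-SVP, 6.4 eV.

Next I ask how the charge moves. By bond order is meant the Wiberg bond order in the IAO basis, by charge the IAO charge, at B3LYP-D3(BJ)/def2-SVP. Partner A has given up 0.10 e of charge at the transition state, and partner B has taken up 0.10 e of charge at the transition state. On C9 I start from -0.06 e on C9 at the reactant end of the path and arrive at 0.05 e on C9 at the transition state. On C3 I start from -0.29 e on C3 at the reactant end of the path and arrive at -0.26 e on C3 at the transition state.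

The final question is how far the bonds have come. The bond order of C9-C4 at the transition state, 0.23, and that of C3-C1, 0.23, are about the same. C9-C4 has made 24% of its change in bond order at the transition state, and C3-C1 has made 23% of its change in bond order. On average the two forming bonds stand at 23% of their change in bond order. At the transition state, C9-C4 and C3-C1 are about equally far along. The path runs in one stage, and along the path C3-C1 and C9-C4 change together. I also read a C4-C1 bond order of 1.65 at the transition state and a C3-N8 bond order of 1.43. The blind forecast that the transition state would be early holds: the transition state is early.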